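How high is the barrier of the step `C/[CH:3]=[CH:1]/[CH:9]=[CH:4]/CO.FC(F)[CH:6]=[O:5]>>C[C@@H:3]1[CH:1]=[CH:9][C@H:4](CO)[C@H:6](C(F)F)[O:5]1` at each of three levels of theory, and what is the shift against the level of the optimisation?

At the saddle point, the ring of the reacting atoms has six atoms: C3, C1, C9, C4, C6 and O5. The transition state is endo. As drawn, from left to right, this step is a hetero-Diels-Alder reaction of a diene with a heterodienophile. C3 carries a methyl group and C4 a hydroxymethyl group, and these two carbons are the ends of the chain C3, C1, C9, C4. C6 is the carbonyl carbon, bonded to the difluoromethyl group, and O5 is its oxygen.

Reading the two sides of the reaction gives the bond changes. C4-C6 forms and C3-O5 forms. C6-O5 drops to a single bond, C1-C3 drops to a single bond and C4-C9 drops to a single bond, while C9-C1 rises to a double bond. The drawn product is a six-membered ring that contains one oxygen atom, with the double bond between C1 and C9.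

The saddle point and the minima on both sides were optimised at B3LYP-D3(BJ)/def2-SVP. Each of the other levels is a single point on those structures. Two questions are open. How high is the barrier at the level of the optimisation, and what do the single points give?

What follows is electronic energy at B3LYP-D3(BJ)/def2-SVP in the gas phase, with each barrier counted from the separated molecules, wherever nothing else is named. For the saddle point, the calculation gives a barrier of 7.5 kcal/mol in electronic energy above the separated molecules at B3LYP-D3(BJ)/def2-SVP in the gas phase. Between the two sides of the step there is a reaction energy that comes to -35.7 kcal/mol in electronic energy between the separate, relaxed molecules of the two sides at B3LYP-D3(BJ)/def2-SVP in the gas phase.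

The next level keeps the name of the first functional and has another basis set. Its single points yield a barrier of 13.7 kcal/mol in electronic energy above the separated molecules at B3LYP-D3(BJ)/def2-TZVP//B3LYP-D3(BJ)/def2-SVP in the gas phase. The two sides of the step now stand at a reaction energy that comes to -25.1 kcal/mol in electronic energy between the separate, relaxed molecules of the two sides at B3LYP-D3(BJ)/def2-TZVP//B3LYP-D3(BJ)/def2-SVP in the gas phase. What is the shift in the barrier? Set against B3LYP-D3(BJ)/def2-SVP, B3LYP-D3(BJ)/def2-TZVP//B3LYP-D3(BJ)/def2-SVP raises the barrier, counted from the separated molecules, by 6.2 kcal/mol; both barriers are in electronic energy in the gas phase.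

The remaining level keeps this basis set and has another functional. Here the saddle point comes out with a barrier of 14.9 kcal/mol in electronic energy above the separated molecules at ωB97M-V/def2-TZVP//B3LYP-D3(BJ)/def2-SVP in the gas phase. For the two sides, the same single points yield a reaction energy that comes to -34.5 kcal/mol in electronic energy between the separate, relaxed molecules of the two sides at ωB97M-V/def2-TZVP//B3LYP-D3(BJ)/def2-SVP in the gas phase. And the shift in the barrier at this last level? Set against B3LYP-D3(BJ)/def2-SVP, ωB97M-V/def2-TZVP//B3LYP-D3(BJ)/def2-SVP raises the barrier, counted from the separated molecules, by 7.4 kcal/mol; both barriers are in electronic energy in the gas phase.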